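`CC/[CH:9]=[N+:4](/C)[O-:7].FC(F)(F)[CH:5]=[CH2:6]>>CC[C@@H:9]1[N:4](C)[O:7][C@@H:5](C(F)(F)F)[CH2:6]1`

`CC/[CH:9]=[N+:4](/C)[O-:7].C[Se][CH:5]=[CH2:6]>>CC[C@@H:9]1[N:4](C)[O:7][C@@H:5]([Se]C)[CH2:6]1`

The two reactions drawn here belong to one class: read from left to right, each is a 1,3-dipolar cycloaddition of a nitrone to an alkene.

Both reactions start from the same nitrone and build the same kind of ring. In the nitrone, C9 carries an ethyl group and a hydrogen and is double-bonded to N4; N4 carries a methyl group and O7, with a formal plus charge on N4 and a formal minus charge on O7. The alkene is also the same as far as its two reacting carbons go: C6 is a plain methylene end, and C5 carries one hydrogen and one group. In the trifluoromethyl member and the methylseleno member alike, two bonds form: C9-C6 joins the nitrone carbon to the methylene end, and O7-C5 joins the nitrone oxygen to the substituted alkene carbon. C9-N4 drops to a single bond and C6-C5 drops to a single bond; as drawn, no bond breaks outright. The one thing changed is the group on C5, an atom that takes part in a new bond. The trifluoromethyl member has a carbon bearing three fluorines there; the methylseleno member has selenium bearing a methyl group. Each product is a neutral saturated five-membered ring running N4, O7, C5, C6, C9, with the methyl on N4, the ethyl on C9 and the changed group on C5.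

For either member a barrier is the height above the separated molecules; two barriers that lie 1.0 kcal/mol or less apart count as too close to call; the barriers are given at B3LYP-D3(BJ)/def2-SVP, in the gas phase, all of them; one set of geometries, from B3LYP-D3(BJ)/def2-SVP, serves both kinds of energy, and the harmonic frequencies come from there too; the zero-point-corrected energy is the electronic energy plus the zero-point energy of the harmonic vibrations. The members are compared by their endo transition states, and the exo ones are left out.

In electronic energy the barrier is 5.7 kcal/mol for the trifluoromethyl member and 7.6 kcal/mol for the methylseleno member, a gap of 1.9 kcal/mol with the trifluoromethyl member as the lower.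

In the zero-point-corrected energy the calculation gives 7.1 kcal/mol for the trifluoromethyl member and 9.0 kcal/mol for the methylseleno member; the gap is 1.9 kcal/mol, and the lower barrier is the trifluoromethyl member's.

The change from electronic energy to the zero-point-corrected energy moves the trifluoromethyl member's barrier by +1.4 kcal/mol and the methylseleno member's by +1.4 kcal/mol; the gap, the methylseleno member's barrier less the trifluoromethyl member's, stays at +1.9 kcal/mol: unchanged to the tenth.

For the 348 pairs counted in this class, which 443 reactions make up, the sizes of the moves have these medians: 1.5 kcal/mol for a barrier, 0.2 kcal/mol for a gap; for eight of ten gaps the move is 0.5 kcal/mol or less; of the 252 pairs whose gap is called in electronic energy, the order in the zero-point-corrected energy is the same in 241, the reverse in none and too close to call in 11; this pair is among those counted.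

Should a further pair of this class come up, take the gap in electronic energy as the estimate of the gap in the zero-point-corrected energy, usually to within 0.5 kcal/mol; a barrier by itself moves by 1.5 kcal/mol in the median, at least twice as far as a gap (0.2 kcal/mol); the 0.5 kcal/mol comes from the spread of the gaps' moves and says nothing of the error of the harmonic treatment.

This pair's gap moves by 0.0 kcal/mol, within the allowance of 0.5 kcal/mol; the pair's order holds: the trifluoromethyl member has the lower barrier in electronic energy and in the zero-point-corrected energy.

How often such an estimate holds was counted on some computed cases of the class; for further cases it may hold less often.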